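The forecaster thought one of the two drawn molecules looked as bare as such a species can be, with only hydrogen on its nitrogen and its carbons. The drawn step is `[CH2:5]=[NH+:9][CH2-:7].CCC[C:2]1=[CH:6]CCC1>>CCC[C@:2]12CCC[C@H:6]1[CH2:7][NH:9][CH2:5]2`.

The step drawn here, read from left to right, is a 1,3-dipolar cycloaddition of an azomethine ylide to an alkene.

The ring that holds the reacting double bond sits under the dipole's middle atom, and the group on that ring's reacting carbon points away from that atom.

Partner A is `[CH2:5]=[NH+:9][CH2-:7]`, which bears C5, C7 and N9, and partner B is `CCC[C:2]1=[CH:6]CCC1`, which bears C2 and C6.

Before anything can be judged, the drawing has to be read with care. N9 stands between C5 and C7, and N9 bears the formal positive charge while C7 bears the formal negative one. C2 and C6 are the two carbons of the ring double bond. C2 carries the propyl group, and C6 carries one hydrogen. The new bonds are C5-C2 and C7-C6, so C2 ends up quaternary. In the drawn product, C2-C6 drops to a single bond, and so does C5-N9. The product has two five-membered rings that share C2-C6, one of them holding the nitrogen.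

Three things have to be known about this step: how high its barrier is, how long the new bonds are at the saddle point, and where on the path that point lies. What would a reader of the structures say to each?

The forecaster reasoned that so bare a dipole should have a low intrinsic barrier. The forecaster argued that the trisubstituted alkene would raise that barrier moderately. And how long should the two partial bonds be? The forecaster judged C2 the more encumbered carbon and mistook C7 for the more nucleophilic end of the dipole, whose two ends are in fact equivalent by resonance. It expected C7-C6 to be the more advanced partial bond, while C5-C2 would stay noticeably longer. Where should the saddle point lie? The forecaster inferred from a low barrier and a strongly exothermic step that the transition state would be early.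

Now each of these can be put to the calculation, beginning with the geometry. What separates C7 from C6 at the saddle point? The optimised structure has C7-C6 measuring 2.45 Å at the transition state.

The forecast of 2.15 Å for C7-C6 is 0.30 Å shorter than the calculated value.

The other new bond needs the same question, and here the calculation has C5-C2 measuring 2.50 Å.

The forecast of 2.40 Å for C5-C2 is 0.10 Å shorter than the calculated value and counts as a hit.

Set side by side, C7-C6 at the transition state, 2.45 Å, is shorter than C5-C2, 2.50 Å. For scale, the product end of the path has C5-C2 measuring 1.55 Å at the product end of the path and C7-C6 measuring 1.56 Å.

A distance still leaves open how much of each bond exists at that point, and for this a bond order is needed. Here the charges are IAO charges and the bond orders are of Wiberg's kind, in the IAO basis, at B3LYP-D3(BJ)/def2-SVP. The saddle point carries C5-C2 with a bond order of 0.24 at the transition state and C7-C6 with a bond order of 0.25. Inside the partners it carries C5-N9 with a bond order of 1.34, C2-C6 with a bond order of 1.61 and N9-C7 with a bond order of 1.34.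

How far has each new bond come on its way? C5-C2 stands at 23% of its change in bond order, and C7-C6 stands at 25% of its change in bond order. On average the two forming bonds stand at 24% of their change in bond order. Do the two keep pace? At the transition state, C7-C6 and C5-C2 are about equally far along, with a synchronicity of 0.97 at the transition state. Does the path pause anywhere on the way? The path has a single stage.

As to the place of the saddle point on the path, the blind forecast that the transition state would be early holds: the saddle point is early.

What has moved between the partners by then? Partner A has given up 0.10 e of charge at the transition state, and partner B has taken up 0.10 e of charge at the transition state.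

The remaining question is the one about energy, and its terms have to be fixed: energies are given in electronic energy at ωB97M-V/def2-TZVP//B3LYP-D3(BJ)/def2-SVP in the gas phase and a barrier is counted from the complex of the two partners, unless something else is named. Which pair of frontier orbitals stands closer? The gap from the HOMO of partner B to the LUMO of partner A at B3LYP-D3(BJ)/def2-SVP, 6.3 eV, is larger than the gap from the HOMO of partner A to the LUMO of partner B at B3LYP-D3(BJ)/def2-SVP, 5.0 eV.

What does it take to bring each partner into shape? The electronic distortion energy of partner A at B3LYP-D3(BJ)/def2-SVP in the gas phase, 6.5 kcal/mol, and that of partner B, 6.5 kcal/mol, are about the same. Once distorted, the partners meet with an electronic interaction energy of -12.1 kcal/mol between the two distorted partners at the transition state at B3LYP-D3(BJ)/def2-SVP in the gas phase.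

And what does the whole step deliver? Its two ends are separated by a reaction energy that comes to -67.1 kcal/mol between the minima at the two ends of the path, in electronic energy at ωB97M-V/def2-TZVP//B3LYP-D3(BJ)/def2-SVP in the gas phase.

That leaves the first question of the three: how high is the climb from the complex? The calculation arrives at a barrier that comes to 6.9 kcal/mol above the complex of the two partners, in electronic energy at ωB97M-V/def2-TZVP//B3LYP-D3(BJ)/def2-SVP in the gas phase.

The blind forecast of 11.0 kcal/mol for the barrier in electronic energy above the complex of the two partners at ωB97M-V/def2-TZVP//B3LYP-D3(BJ)/def2-SVP in the gas phase lies 4.1 kcal/mol over the calculated value.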